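Which bonds have to be made and broken in `N[C:2](=[O:5])[N:9]1C[CH2:3]1>>N[C:2]1=[N:9]C[CH2:3][O:5]1`? A class here gathers steps in which the same bonds change; in this step a carbon-oxygen bond forms, a carbon-nitrogen bond breaks, a carbon-nitrogen single bond becomes a double bond and a carbon-oxygen double bond becomes a single bond; its fellow members are steps that start from one molecule, from two public data sets, recomputed here. Membership goes by the changing bonds and by which of them share an atom, not by what else the molecule bears; the largest member has 10 non-hydrogen atoms.

Take the labels in turn: O5-C3 is the bond to make, and N9-C3 is the bond to break. What do you start from? You start from a urea with one of its nitrogens inside an aziridine ring. That three-membered ring holds N9, C3 and an unlabelled methylene carbon. N9 is also bonded to the carbonyl carbon C2, and C2 bears O5 as its double-bonded oxygen and an amino group as its third substituent. C3 is a methylene carbon with bonds to N9 and to the other ring carbon. How are the reacting atoms linked as drawn? They form a chain, O5 to C2 to N9 to C3, and at the saddle point these reacting atoms form a ring of four atoms. C2-N9 rises to a double bond, and C2-O5 drops to a single bond. What do you end with? You end with a new five-membered ring of C2, N9, the methylene carbon, C3 and O5. In it C3 now bears O5, and N9 bears only C2, by its double bond, and the methylene carbon.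

Both barriers are electronic energies in the gas phase, counted from the minimum at the reactant end of the path, on geometries from B3LYP-D3(BJ)/def2-SVP. The barrier of this step: 48.9 kcal/mol at B3LYP-D3(BJ)/def2-SVP; 50.8 kcal/mol at ωB97M-V/def2-TZVP; the move, +1.9 kcal/mol. Among the 122 steps of its class computed alike the median move is -1.3 kcal/mol; between -2.6 kcal/mol and +2.0 kcal/mol lie eight of ten: this step lies inside that span. Here the allowance outweighs the class's median move, -1.3 kcal/mol; the barrier at ωB97M-V/def2-TZVP of a next step computed alike is estimated by its barrier at B3LYP-D3(BJ)/def2-SVP with the class's median added, give or take 3.3 kcal/mol: it held in eight of ten or more of these steps. This step's own barriers, 48.9 kcal/mol at B3LYP-D3(BJ)/def2-SVP and 50.8 kcal/mol at ωB97M-V/def2-TZVP, differ by 1.9 kcal/mol; once the median is added the distance is 3.2 kcal/mol (the sum: 47.6 kcal/mol): within the allowance; for this one step adding the median widens the miss. This step is one of the 122 steps counted.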